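`C[O:9][CH2:1][CH3:5]`

The bonds C1-H1 and C5-C1 break, and the bond C5-H1 forms. That is what the step asks of `C[O:9][CH2:1][CH3:5]`, written whole as `C[O:9][CH2:1][CH3:5]>>C[O+:9]=[CH-:1].[CH4:5]`.

Where do these atoms sit in the starting ether? C1 is the carbon next to the oxygen O9; it carries the hydrogen H1 and the methyl carbon C5. H1 leaves C1 and ends on C5, and C5 departs with it as methane, `C`. What remains is `[CH-:1]=[O+:9]C`, drawn with a positive formal charge on O9 and a negative one on C1.

What shape does the saddle point take? C1, C5 and H1 form a three-membered ring there, and O9 stands outside that ring. In the drawn structures C1-O9 rises to a double bond.

At which level were the structures found? The saddle point and the minima on both sides of it were optimised at B3LYP-D3(BJ)/def2-SVP in the gas phase; each other level is a single point on those geometries.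

How are the energies counted? By this convention: what follows is electronic energy at B3LYP-D3(BJ)/def2-SVP in the gas phase wherever nothing else is named, with each barrier counted from the minimum at the reactant end of the path.

How high is the barrier at the geometry's own level? The calculation finds a barrier in electronic energy above the minimum at the reactant end of the path at B3LYP-D3(BJ)/def2-SVP in the gas phase that comes to 83.5 kcal/mol.

What stands at the level whose name lacks the dispersion term? Here the climb is a barrier in electronic energy above the minimum at the reactant end of the path at B3LYP/def2-SVP//B3LYP-D3(BJ)/def2-SVP in the gas phase that comes to 83.4 kcal/mol.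

And at the third level? The single points yield a barrier in electronic energy above the minimum at the reactant end of the path at M06-2X/def2-TZVP//B3LYP-D3(BJ)/def2-SVP in the gas phase that comes to 88.2 kcal/mol.

Where do the products lie? At the geometry's own level the step has a 66.1 kcal/mol reaction energy in electronic energy between the minima at the two ends of the path at B3LYP-D3(BJ)/def2-SVP in the gas phase. Next comes a 64.8 kcal/mol reaction energy in electronic energy between the minima at the two ends of the path at B3LYP/def2-SVP//B3LYP-D3(BJ)/def2-SVP in the gas phase. The third level has a 65.6 kcal/mol reaction energy in electronic energy between the minima at the two ends of the path at M06-2X/def2-TZVP//B3LYP-D3(BJ)/def2-SVP in the gas phase.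

How do the barriers stand against that of the geometry's own level? In the same order of levels, going from B3LYP-D3(BJ)/def2-SVP to B3LYP/def2-SVP//B3LYP-D3(BJ)/def2-SVP, in electronic energy in the gas phase, moves the barrier, counted from the minimum at the reactant end of the path, by 0.1 kcal/mol, which counts as about the same.

For the remaining level, going from B3LYP-D3(BJ)/def2-SVP to M06-2X/def2-TZVP//B3LYP-D3(BJ)/def2-SVP, in electronic energy in the gas phase, raises the barrier, counted from the minimum at the reactant end of the path, by 4.7 kcal/mol.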